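`FC(F)(F)[C:1](=[O:5])[N-:7][N+:2]#[C:4]c1ccccc1`

C4-O5 is the bond to be made in `FC(F)(F)[C:1](=[O:5])[N-:7][N+:2]#[C:4]c1ccccc1>>FC(F)(F)[c:1]1[o:5][c:4](-c2ccccc2)[n:2][n:7]1`, and no bond is broken outright. The step drawn here, read from left to right, is a ring closure of an N-acyl nitrile imine to a 1,3,4-oxadiazole.

The left side is one open chain of five atoms that take part: O5, C1, N7, N2 and C4. C1 is a carbonyl carbon. It is double-bonded to O5 and also bears a trifluoromethyl group, with its three fluorines, and N7. N7 carries a formal negative charge and has two neighbours, C1 and N2. N2 carries a formal positive charge and is joined to C4 by a triple bond as drawn. C4 is bonded to N2 and to an unsubstituted phenyl ring. The two formal charges stand on adjacent nitrogens, and the molecule as a whole is neutral. O5 and C4 are the two ends of the chain, with C1, N7 and N2 between them, and no bond joins these two ends in the reactant.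

The ring closes when C4-O5 forms. Three changes of bond order go with it. C1-O5 drops to a single bond. N7-C1 rises to a double bond. C4-N2 goes from a triple bond to a double bond. The product is a five-membered ring of C1, O5, C4, N2 and N7 with no formal charges, in which O5 now bridges C1 and C4. The trifluoromethyl group stays on C1 and the phenyl ring stays on C4. No atom leaves and none is added, and reactant and product are isomers.

Counted from the reactant at its lowest located minimum: electronic energies, gas phase, geometries from B3LYP-D3(BJ)/def2-SVP throughout. This step's barrier is 7.6 kcal/mol at B3LYP-D3(BJ)/def2-SVP and 5.9 kcal/mol at ωB97M-V/def2-TZVP: it moves by -1.7 kcal/mol. In its class, 49 steps computed alike, the same change comes to -1.4 kcal/mol in the median and to between -2.2 kcal/mol and -1.3 kcal/mol in eight of ten: this step lies inside that span. For a next step of this class computed alike: add the class's median to the barrier at B3LYP-D3(BJ)/def2-SVP and allow for 0.8 kcal/mol: in eight of ten or more of these steps the sum lay that near the barrier at ωB97M-V/def2-TZVP. For this step too the sum came within the allowance: 6.2 kcal/mol, 0.3 kcal/mol from its barrier at ωB97M-V/def2-TZVP; with nothing added the two barriers lie 1.7 kcal/mol apart; this step is itself among the 49 steps counted.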